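`Cc1cc(-c2ccc3cc(CO)ccc3c2)c[c:8]c1OC[CH:5]=[CH2:4]`

The bonds to watch are C4-C8 and C4-C5, in `Cc1cc(-c2ccc3cc(CO)ccc3c2)c[c:8]c1OC[CH:5]=[CH2:4]>>Cc1cc(-c2ccc3cc(CO)ccc3c2)c[c:8]2c1OC[CH:5][CH2:4]2`. C4-C8 forms, C4-C5 becomes single, and no bond is drawn as breaking. The change drawn is an attack of an aryl radical on an allyl group that makes a six-membered ring.

What sits around the reacting atoms? C8 is the ring carbon that carries the unpaired electron, and the ring carbon next to it bears the oxygen of the allyl group. C4 is the methylene end of that group, and C5, its neighbour, carries the unpaired electron in the product. A methyl group stands on the ring as well, and so does the naphthalene unit with its hydroxymethyl group.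

What has to be known first? How close do C4 and C8 come at the transition state, and how much has C4-C5 stretched there? The forming bond appears as C4-C8 at 2.31 Å at the saddle, against C4-C8 at 1.51 Å in the path's last minimum. For the double bond of the allyl group, the calculation gives C4-C5 at 1.32 Å at the start of the path, C4-C5 at 1.34 Å in the transition state and C4-C5 at 1.48 Å at the path's product end.

Lengths say nothing about cost, so energies are needed next. For these, barriers count from the minimum on the reactant side, in gas-phase free energy (298 K, 1 atm, low modes after Grimme). The origin of both energies and geometries is OrbMol v2, a neural network potential. How high is the climb? The computation finds a barrier of 8.9 kcal/mol. And where does the step finish? It closes with a -36.3 kcal/mol reaction energy from start to end of the path. One initial conformer underlies the barrier. The potential was trained to match ωB97M-V in def2-TZVPD.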